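The groups around the sulfur and the ring double bond are all on view in the drawn reaction, `CO[C:6]1=[C:2](C2OCCO2)[CH2:1][S:4](=O)(=O)[CH2:7]1>>CO[C:6]([C:2](C1OCCO1)=[CH2:1])=[CH2:7].O=[S:4]=O`. The starting material is a ring of five atoms, four carbons and one sulfur, and the sulfur carries two oxygens, which makes it a cyclic sulfone. S4 sits between two methylene groups, C1 and C7. The ring double bond joins C2 and C6, and each of these two carbons is attached to one methylene: C2 to C1, C6 to C7. C6 bears the methoxy group, whose oxygen is bonded directly to that ring carbon. C2 bears a dioxolane ring, attached through the carbon that lies between the two oxygens of that ring. The methylene groups carry only hydrogens.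

Now the bonds. C1-S4 breaks and C7-S4 breaks. S4 keeps both its oxygens and leaves as sulfur dioxide, `O=S=O`. The four carbons C1, C2, C6 and C7 stay behind, still joined in the same order. C1-C2 rises to a double bond, C6-C7 rises to a double bond, and C2-C6 drops to a single bond. The product is the diene `C=C(OC)C(=C)C1OCCO1`, with the methoxy group and the dioxolane ring on its two inner carbons. No new carbon-carbon connection has to be made, and none of the bonds inside the methoxy group or the dioxolane ring changes. One molecule goes in and two come out. How high is the barrier to losing sulfur dioxide from this ring?

No structure was relaxed in a solvent: each number there rests on single points at the gas-phase geometries and is set against the gas phase; energies are electronic, at B3LYP-D3(BJ)/def2-SVP, the barrier counted from the minimum at the reactant end of the path; 0.5 kcal/mol or less counts as about the same. The calculation gives this extrusion a barrier of 15.6 kcal/mol in the gas phase. The conductor-like model lowers the barrier by 0.2 kcal/mol in acetonitrile and leaves it unchanged to the tenth of a kcal/mol in toluene: both count as about the same as in the gas phase. SMD leaves the barrier unchanged to the tenth of a kcal/mol in acetonitrile and raises it by 0.1 kcal/mol in toluene: both count as about the same as in the gas phase. For each solvent the two continuum models, the conductor-like one and SMD, give barriers within 0.5 kcal/mol of each other. By charge is meant the IAO charge. The labelled atoms are the sulfur S4 and the ring carbons C1, C2, C6 and C7: C1-S4 and C7-S4 break, C1-C2 and C6-C7 rise to double bonds, and C2-C6 drops to a single bond. The labelled atoms bear 0.51 e less charge, whatever its sign, at the transition state than at the reactant end of the path. In every 100 steps computed alike whose labelled atoms bear over 0.10 e less charge, signs aside, at the transition state, acetonitrile in the conductor-like model lowers the barrier in 31, raises it in 33 and leaves it about the same in 36: this step belongs to the 36 with about the same barrier; in SMD acetonitrile leaves this step's barrier about the same. On the same geometries the more reliable ωB97M-V/def2-TZVP gives this step a gas-phase barrier of 29.7 kcal/mol.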